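The bonds to make and break stand in `C[CH:9]=[CH2:7].C[NH:5][CH3:3]>>C[N:5]=[CH2:3].C[CH2:9][CH3:7]`: H3-C7 and H5-C9 have to form, C3-H3 and N5-H5 have to break. The steps of one class all share one pattern of changing bonds between the same elements; in this step two carbon-hydrogen bonds form, a carbon-hydrogen bond breaks, a hydrogen-nitrogen bond breaks, a carbon-nitrogen single bond becomes a double bond and a carbon-carbon double bond becomes a single bond; the members are steps that start from two molecules, taken from a public data set and computed anew. Membership goes by the changing bonds and by which of them share an atom, not by what else the molecules bear; the largest member has 10 non-hydrogen atoms.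

Propene, `C[CH:9]=[CH2:7]`, has its double bond between C9 and C7: C9 bears a methyl group and one hydrogen, and C7 is the methylene end. Dimethylamine, `C[NH:5][CH3:3]`, is a secondary amine: N5 bears H5 and two methyl groups, and C3 is the carbon of one of those methyl groups, holding H3 and two further hydrogens. Both hydrogens cross from the amine to the alkene, one from nitrogen and one from carbon, and two new molecules come out. At the saddle point the reacting atoms form a ring of six atoms, running C9, H5, N5, C3, H3, C7 and back to C9. C3-N5 rises to a double bond in an imine whose N5 bears a methyl group and no hydrogen and whose C3 bears two hydrogens. C9-C7 drops to a single bond in propane, where C9 now bears two hydrogens and its methyl group, and C7 has become a methyl group.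

On geometries from B3LYP-D3(BJ)/def2-SVP throughout: electronic energies in the gas phase, with barriers from the separated molecules. The barrier of this step: 35.9 kcal/mol at B3LYP-D3(BJ)/def2-SVP; 45.8 kcal/mol at ωB97M-V/def2-TZVP; the move, +9.9 kcal/mol. That move has a median of +10.6 kcal/mol in its class (62 steps computed alike) and runs from +9.3 kcal/mol to +12.2 kcal/mol in eight of ten: this step lies inside that span. The barrier at ωB97M-V/def2-TZVP of a next step computed alike is estimated by its barrier at B3LYP-D3(BJ)/def2-SVP with the class's median added, give or take 1.6 kcal/mol: the sum lay that near in eight of ten or more of the steps counted. With nothing added this step's barrier at B3LYP-D3(BJ)/def2-SVP lies 9.9 kcal/mol from the one at ωB97M-V/def2-TZVP; the class's median brings it to 46.5 kcal/mol, which is 0.7 kcal/mol off: within the allowance. This step belongs to the 62 steps counted.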